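We begin with what the forecaster could see, and what it could not. It had the drawn reaction in front of it, `O([C@@]([O-:3])([NH2+:2]CCC)[C@@H](NC(c1ccccc1)=O)[C@H](C)SCc1ccccc1)CC(F)(F)F.[nH:6]1[c:8](=[O:5])cccc1>>FC(F)(F)CO[C@]([NH:2]CCC)([OH:3])[C@H]([C@H](C)SCc1ccccc1)NC(c1ccccc1)=O.c1c[n:6][c:8]([OH:5])cc1`, and it had no number from any calculation. What happens here is a proton relay via 2-pyridone which converts a zwitterionic tetrahedral adduct into the neutral form.

Let us read the drawing together. In the substrate one tetrahedral carbon bears O3, N2 and the trifluoroethoxy group. N2 carries H2 and a positive formal charge, and O3 carries the negative one. In the pyridone N6 bears H6, and O5 is the carbonyl oxygen on C8. Two bonds form, O3-H6 and H2-O5, and two break, N2-H2 and N6-H6. In the products N2 and O3 carry no formal charge, the former H2 sits on O5, and N6 carries no hydrogen.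

Now we follow the forecaster's thinking. The forecaster reasoned that the two charges of the adduct would be poorly stabilised. It expected neutralising them to release a great deal of energy despite the cost of the tautomer change. It reasoned that the barrier should then be mostly the cost of compressing the two contacts and reorganising the ring. It assumed that zero-point and thermal corrections would shrink the barrier further.

For the lengths the forecaster reasoned that O3 would be the strongest base present. It thought that O5 would become a good acceptor only once N6 starts to lose its proton. It therefore expected H6 to be well over toward O3. It expected O3-H6 to be short but somewhat longer than a finished hydroxyl bond. It expected H2 to be stretched but more attached to N2 than to O5.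

Now we turn to the calculation. Both energies and geometries rest on the neural network potential OrbMol v2. For all that follows, the zero is the reactant-side minimum, in gas-phase free energy (low modes after Grimme, at 298 K and 1 atm), where nothing else is named; in that minimum the molecules lie together as a single complex.

We write the overall balance on the board: a -2.0 kcal/mol reaction energy between the two end minima, the products staying together as one complex. At this level, and between these minima, less energy is released than the forecaster expected. How high is the step itself? The calculation puts it at a barrier of 1.7 kcal/mol. The blind guess of 3.0 kcal/mol for the barrier was 1.3 kcal/mol too high. The path began from one starting conformer.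

Next we look at the saddle point, bond by bond, and H6 comes up on the board. In the pyridone we read N6-H6 measuring 1.05 Å at the path's start. The computed saddle point shows N6-H6 of length 1.36 Å at the transition state. On the other side of this proton we find O3-H6 measuring 1.14 Å at the saddle; the guess of 1.15 Å for O3-H6 turned out 0.01 Å too long. The finished hydroxyl group has an O3-H6 distance of 0.99 Å at the product end of the path.

A word on how far these bonds have changed: GFN2-xTB yielded the Wiberg bond orders. Around H6 we read an O3-H6 bond order of 0.52 in the transition state beside an N6-H6 bond order of 0.35. Around H2 we read an N2-H2 bond order of 0.72 beside an H2-O5 bond order of 0.17. In the pyridone ring we add an O5-C8 bond order of 1.39.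

We turn to H2 and the bond it forms to O5. Here the saddle point shows H2-O5 measuring 1.53 Å at the transition state, and the finished bond shows H2-O5 of length 1.00 Å at the path's product end.

The remaining bond is N2-H2. In the substrate we read N2-H2 measuring 1.04 Å at the path's start. The saddle point has N2-H2 of length 1.09 Å at the transition state; the forecast of 1.20 Å for N2-H2 came out 0.11 Å too long. The potential was fitted to ωB97M-V with def2-TZVPD. A correction fitted to DFT on similar steps lowered the energy of the saddle point by three tenths of a kcal/mol.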